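I start with what sits on the reacting atoms. The diene is `[CH2:1]=[CH:3][C:7](=[CH2:4])C`. Its ends are C1 and C4, both methylene carbons. C7 carries the methyl group and is joined to C4. C3 carries a hydrogen and is joined to C1. The other partner is `O=C1C=CC(=O)[C:6](Cl)=[CH:9]1`. C6 carries the chlorine, C9 a hydrogen, and each of them is joined to a carbonyl carbon of the ring.

Now the bonds. C1-C9 forms and C4-C6 forms. C3-C7 rises to a double bond. C1-C3 drops to a single bond, and C7-C4 drops to a single bond. C9-C6 drops to a single bond as well. The reacting atoms form a ring of six at the transition state, and its shape is endo. The product is `CC1=CC[C@@H]2C(=O)C=CC(=O)[C@]2(Cl)C1`.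

How high is the climb? The forecaster reasoned that two carbonyl groups and a chlorine on the reacting double bond should make it a very electron-poor partner. It thought the methyl group would make the diene somewhat electron-rich. Such a pairing should keep the climb low. The forecaster expected the substituents around C4-C6 to add something to it. For the reaction energy, the forecaster argued that trading two pi bonds for two sigma bonds should release a lot of energy. It thought that lost conjugation and the new chlorine-bearing quaternary carbon would take part of that back.

I fix my convention: the level is ωB97M-V/def2-TZVP//B3LYP-D3(BJ)/def2-SVP in the gas phase and the energies are given in electronic energy, unless something else is named; a barrier is counted from the separated molecules. The saddle point stands at a barrier of 14.0 kcal/mol in electronic energy above the separated molecules at ωB97M-V/def2-TZVP//B3LYP-D3(BJ)/def2-SVP in the gas phase. On that height, the blind forecast of 13.0 kcal/mol for the barrier in electronic energy above the separated molecules at ωB97M-V/def2-TZVP//B3LYP-D3(BJ)/def2-SVP in the gas phase came out 1.0 kcal/mol too low, which counts as a hit. Across the whole step I get a -47.0 kcal/mol reaction energy in electronic energy between the separate, relaxed molecules of the two sides at ωB97M-V/def2-TZVP//B3LYP-D3(BJ)/def2-SVP in the gas phase. The blind forecast of -37.0 kcal/mol for the reaction energy in electronic energy between the separate, relaxed molecules of the two sides at ωB97M-V/def2-TZVP//B3LYP-D3(BJ)/def2-SVP in the gas phase came out 10.0 kcal/mol too high.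

Next I change the kind of energy. Zero-point energy is the vibrational energy that a molecule keeps even in its lowest vibrational state. With it I find a barrier of 15.4 kcal/mol in electronic energy with zero-point energy above the separated molecules at ωB97M-V/def2-TZVP//B3LYP-D3(BJ)/def2-SVP in the gas phase. The enthalpy version is a barrier of 14.8 kcal/mol in enthalpy above the separated molecules at ωB97M-V/def2-TZVP//B3LYP-D3(BJ)/def2-SVP in the gas phase. Then comes a barrier of 28.8 kcal/mol in free energy (harmonic, 1 atm) above the separated molecules at ωB97M-V/def2-TZVP//B3LYP-D3(BJ)/def2-SVP in the gas phase. On that move, going from electronic energy to free energy (harmonic, 1 atm) at B3LYP-D3(BJ)/def2-SVP in the gas phase raises the barrier, counted from the separated molecules, by 14.9 kcal/mol. Treating the low modes differently yields a barrier of 29.3 kcal/mol in free energy (low modes after Grimme, 1 atm) above the separated molecules at ωB97M-V/def2-TZVP//B3LYP-D3(BJ)/def2-SVP in the gas phase. Changing the standard state leaves a barrier of 26.9 kcal/mol in free energy (harmonic, 1 M) above the separated molecules at ωB97M-V/def2-TZVP//B3LYP-D3(BJ)/def2-SVP in the gas phase. Both changes at once give a barrier of 27.4 kcal/mol in free energy (low modes after Grimme, 1 M) above the separated molecules at ωB97M-V/def2-TZVP//B3LYP-D3(BJ)/def2-SVP in the gas phase.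

Now the level, same geometries: with the saddle point and the minima on both sides kept as optimised at B3LYP-D3(BJ)/def2-SVP, the barrier in electronic energy above the separated molecules in the gas phase comes to 7.1 kcal/mol at B3LYP-D3(BJ)/def2-SVP, 10.5 kcal/mol at M06-2X/6-311+G(d,p), 10.0 kcal/mol at M06-2X/6-31G(d), 4.8 kcal/mol at PBE0-D3(BJ)/def2-SVP and 14.0 kcal/mol at ωB97M-V/def2-TZVP. Against the geometry's own level, in electronic energy in the gas phase, the change from B3LYP-D3(BJ)/def2-SVP to M06-2X/6-311+G(d,p)//B3LYP-D3(BJ)/def2-SVP raises the barrier, counted from the separated molecules, by 3.4 kcal/mol. With the other basis, in electronic energy in the gas phase, the change from B3LYP-D3(BJ)/def2-SVP to M06-2X/6-31G(d)//B3LYP-D3(BJ)/def2-SVP raises the barrier, counted from the separated molecules, by 2.8 kcal/mol. And finally, in electronic energy in the gas phase, the change from B3LYP-D3(BJ)/def2-SVP to PBE0-D3(BJ)/def2-SVP//B3LYP-D3(BJ)/def2-SVP lowers the barrier, counted from the separated molecules, by 2.4 kcal/mol.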